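`CC[CH:8]=[N+:1]=[N-:7].c1cc(C[C:3]#[CH:4])co1`

The ring of atoms in which the bonds change holds five atoms, C8, N1, N7, C3 and C4, in the reaction `CC[CH:8]=[N+:1]=[N-:7].c1cc(C[C:3]#[CH:4])co1>>CC[C@H:8]1[N:1]=[N:7][C:3](Cc2ccoc2)=[CH:4]1`. One molecule is a diazo compound, drawn as a chain of C8, N1 and N7: C8 carries one hydrogen and an ethyl group, N1 bears the formal positive charge and N7 the formal negative charge. The other molecule is a terminal alkyne: C4 carries one hydrogen, and C3, joined to C4 by a triple bond, carries a methylene group whose other bond goes to a carbon of a furan ring; that ring carbon is not a neighbour of the ring oxygen. Two bonds form between the molecules: C8-C4 joins the carbon end of the diazo chain to the terminal alkyne carbon, and N7-C3 closes the ring, joining the nitrogen end to the substituted alkyne carbon. C8-N1 drops to a single bond, and C4-C3 drops to a double bond. The product is a new five-membered ring with two adjacent nitrogens, free of formal charges: C8 is a saturated ring carbon, and C3 and C4 are the two carbons of a ring double bond. For this reaction's class there is a card (the numbers of one class's reactions, counted together), made from 31 reactions that we computed ourselves; as drawn, each is a 1,3-dipolar cycloaddition of a diazo compound to an alkyne; without exception they pair a diazo compound with a terminal alkyne; the card takes, of each reaction, the path that bonds the substituted carbon of the alkyne to the nitrogen end of the dipole. At ωB97M-V/def2-TZVP//B3LYP-D3(BJ)/def2-SVP in the gas phase, all energies are electronic; a barrier counts from the separated molecules. The card's barriers: median 15.5 kcal/mol; eight in ten from 10.4 kcal/mol to 18.7 kcal/mol. Tried on its own members, each left out in turn, the median of the others misses the calculated barrier by 2.5 kcal/mol on the mean; 55% of these estimates lie within two kcal/mol. This reaction's own estimate, made without it, is 15.6 kcal/mol. This reaction's barrier from the calculation itself is 13.5 kcal/mol. Against the card's middle eight tenths this barrier lies inside the span. The estimate is 2.1 kcal/mol too high; this miss is about as large as the card's mean error, 2.5 kcal/mol. At the saddle point, for C8-C4 the card's middle eight tenths run from 2.17 Å to 2.25 Å, the card's estimate is 2.22 Å, the calculated length 2.25 Å; for N7-C3 the card's middle eight tenths run from 2.26 Å to 2.41 Å, the card's estimate is 2.34 Å, the calculated length 2.38 Å.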